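`C/[N+:6]([CH2-:7])=[CH:3]/C.COCC[C:4]#[CH:5]`

Five atoms make up the ring in which the bonds change: C3, N6 and C7 of the ylide, C4 and C5 of the alkyne. The reaction as drawn is `C/[N+:6]([CH2-:7])=[CH:3]/C.COCC[C:4]#[CH:5]>>COCC[C:4]1=[CH:5][CH2:7][N:6](C)[C@@H:3]1C`. The step drawn here, read from left to right, is a 1,3-dipolar cycloaddition of an azomethine ylide to an alkyne.

In the ylide `[CH2-:7]/[N+:6](C)=[CH:3]\C`, N6 carries a formal positive charge and a methyl group. C7 is a methylene end with a formal negative charge. C3 carries a methyl group and a hydrogen, and it is double-bonded to N6. In the alkyne `[CH:5]#[C:4]CCOC`, C5 carries a hydrogen and C4 carries the methoxyethyl chain.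

C3 and C7 are the two ends of the ylide, both joined to N6. C4 and C5 are the two ends of the alkyne. Two bonds form: C3-C4 joins the end with the methyl group to the carbon with the chain, and C7-C5 joins the methylene end to the carbon with the hydrogen. C3-N6 drops to a single bond, and C4-C5 is drawn as a double bond in `COCC[C:4]1=[CH:5][CH2:7][N:6](C)[C@@H:3]1C`. That structure has no formal charges left on N6 and C7, and C3 is a stereocentre in it, holding a methyl group, a hydrogen, N6 and C4.

Two conventions govern everything that comes next. Unless something else is named, barriers are counted from the complex of the two partners and given in electronic energy, in the gas phase, at B3LYP-D3(BJ)/def2-SVP. Also, the charges are IAO charges and the bond orders are of Wiberg's kind, in the IAO basis.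

Look at the two carbon pairs C3, C4 and C7, C5: the point at 1% of the stretch of the path in which the bonds change has an electronic energy at B3LYP-D3(BJ)/def2-SVP in the gas phase of 2.6 kcal/mol above the complex of the two partners, with 2.77 Å for C3-C4 (bond order 0.07), 2.81 Å for C7-C5 (0.07).

Where does the transition state lie? The transition state is reached at 27% of the stretch of the path in which the bonds change.

How high is the barrier there? The calculation gives a 5.1 kcal/mol barrier in electronic energy above the complex of the two partners at B3LYP-D3(BJ)/def2-SVP in the gas phase. Beside it stands a 6.6 kcal/mol barrier in electronic energy above the complex of the two partners at ωB97M-V/def2-TZVP//B3LYP-D3(BJ)/def2-SVP in the gas phase.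

Which of the two new bonds has come further at that saddle point? At the transition state, C7-C5 and C3-C4 are about equally far along.

And how far have the bond changes come there on average? Judged by how far the bond changes have come at the transition state, 20% on average (under 40% early, over 60% late), the transition state is early; the per cent of the stretch says where it lies on the way, which is another measure.

Do C7-C5 and C3-C4 change together along the path, or one after the other? Along the path C7-C5 and C3-C4 change together. Along the path the bonds change in one stage. For the bond at C3, C3-C4 has made half of its change by 51% of the stretch of the path in which the bonds change. For the bond at C7, C7-C5 has made half of its change by 49% of that stretch.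

Back to the pairs C3, C4 and C7, C5: the point at 99% of the stretch of the path in which the bonds change has an electronic energy at B3LYP-D3(BJ)/def2-SVP in the gas phase of 59.8 kcal/mol below the complex of the two partners, with 1.61 Å for C3-C4 (bond order 0.94), 1.59 Å for C7-C5 (0.98).

From the point at 99% of that stretch the energy has 17.9 kcal/mol yet to fall to the minimum at the product end of the path. The whole step comes to a -77.7 kcal/mol reaction energy in electronic energy between the minima at the two ends of the path at B3LYP-D3(BJ)/def2-SVP in the gas phase.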